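`COc1ccccc1[C@@H:3]([CH3:6])[O:5][CH:4]=[O:7]`

H6-O7 forms, H6-C6 breaks and C3-O5 breaks in the labelled reaction `COc1ccccc1[C@@H:3]([CH3:6])[O:5][CH:4]=[O:7]>>COc1ccccc1[CH:3]=[CH2:6].[O:5]=[CH:4][OH:7]`. As drawn, from left to right, this step is an ester pyrolysis (syn elimination of an acid from a carboxylic or carbonic ester). The reactant is the formate ester of a secondary benzylic alcohol, and one neutral molecule gives two neutral molecules. C3 is the stereocentre as drawn and bears four different groups: one hydrogen, the methyl carbon C6, the oxygen O5 and an aryl ring. That ring is a benzene ring with a methoxy group on the carbon ortho to the one bound to C3. O5 is the single-bonded oxygen of the ester and links C3 to C4. C4 is the formyl carbon, bearing one hydrogen and the carbonyl oxygen O7. C6 bears three hydrogens, and H6 is one of them. The reacting atoms thus form a chain running from H6 through C6, C3, O5 and C4 to O7. In the step, H6-C6 breaks and H6-O7 forms. C3-O5 breaks as well, and this separates the ester into two molecules. C6-C3 rises to a double bond, O5-C4 rises to a double bond, and C4-O7 drops to a single bond. At the saddle point, H6, C6, C3, O5, C4 and O7 form a ring of six atoms. No bond to the hydrogen on C3 or the hydrogen on C4 changes, and none in the aryl ring or the methoxy group. One product, `[CH2:6]=[CH:3]c1ccccc1OC`, has a new vinyl group on the aryl ring: C3 bears no oxygen and is no longer a stereocentre, and C6 is a methylene end. The other product is formic acid, `[O:5]=[CH:4][OH:7]`, with O5 as its carbonyl oxygen and O7 as its hydroxyl oxygen, bearing H6. Both barriers count from the reactant at its lowest located minimum, at B3LYP-D3(BJ)/def2-SVP, with geometries and harmonic frequencies of that level, as an ideal gas at 298.15 K and 1 atm; in this class one molecule passes through the saddle point. Added here are the changes in zero-point energy and thermal enthalpy and the entropy term, which is minus the temperature times the change in entropy. In electronic energy 43.0 kcal/mol, in free energy 38.1 kcal/mol: this reaction's correction comes to -4.9 kcal/mol. One molecule keeps its translation and nearly all its rotation: the entropy term alone comes to -0.6 kcal/mol. 208 reactions counted for the class: a median correction of -4.8 kcal/mol, four in five between -5.8 kcal/mol and -3.8 kcal/mol; here it lies inside that range. Among these reactions a correction of -4.8 kcal/mol brought the electronic barrier to the one in free energy, within a margin of 1.0 kcal/mol, in at least four cases in five. Here: 38.2 kcal/mol with the median correction, 38.1 kcal/mol by the calculation: 0.1 kcal/mol apart, inside the margin.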